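Start with what the forecaster could see and what it could not. It saw the structures, the bonds that change, the level and the medium; it saw no number of the calculation. The step as drawn is `CC(C)[C:5]#[N+:8][O-:1].C[C:3]#[C:2]C=O>>CC(C)[c:5]1[n:8][o:1][c:2](C=O)[c:3]1C`.

As drawn, from left to right, this step is a 1,3-dipolar cycloaddition of a nitrile oxide to an alkyne.

Partner A is `CC(C)[C:5]#[N+:8][O-:1]`, which bears O1, C5 and N8, and partner B is `C[C:3]#[C:2]C=O`, which bears C2 and C3. Look at the drawing before asking anything of it. C5 carries the isopropyl group and is bonded to N8, which is bonded to O1. C3 carries a methyl group, C2 carries the aldehyde group, and a triple bond joins them. Two bonds form, C5-C3 and O1-C2. The drawn product has a ring of five atoms: C5, N8, O1, C2 and C3.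

The drawing leaves open how high the barrier is, how long the two contacts are at the transition state, and where on the path that transition state lies. On these points the forecaster could only reason. It reasoned that the aldehyde group would lower the empty orbital of the alkyne and speed the addition. The forecaster thought the methyl on C3 and the isopropyl on C5 would meet at the forming C5-C3 bond and add a cost. The alkyne would also have to pay for bending into the ring. The forecaster inferred a figure for the barrier above the weakly bound complex from these three considerations. The forecaster reasoned that overlap should be best at C5, mistaking it for the terminus with the larger orbital coefficient; in the nitrile oxide's highest filled orbital, which meets the alkyne's empty orbital, that terminus is the oxygen. The forecaster judged that both forming bonds should still be long next to their final single-bond values. The forecaster concluded that the ring should be only partly closed and that the transition state should be early.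

What does the calculation say, item by item? Does a single saddle point join the two ends of the path, or is there an intermediate on the way? The path runs in one stage, and the saddle point has a single imaginary frequency of 403i cm-1.

How long is each forming bond at the saddle point, and what is the scale? The finished ring holds C5-C3 at 1.44 Å at the product end of the path, and the saddle point holds C5-C3 at 2.16 Å at the transition state. The forecast of 2.20 Å for C5-C3 turned out 0.04 Å too long, which counts as a hit. The oxygen-carbon contact appears in the ring as O1-C2 at 1.35 Å at the product end of the path, and the saddle point has O1-C2 at 2.40 Å at the transition state. The forecast of 2.32 Å for O1-C2 turned out 0.08 Å too short, which counts as a hit.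

How much of each bond exists at that point? A distance alone leaves that open, and a second measure is needed. By bond order is meant the Wiberg bond order in the IAO basis, by charge the IAO charge, at B3LYP-D3(BJ)/def2-SVP. The two new contacts show a bond order of 0.31 for C5-C3 at the transition state and a bond order of 0.17 for O1-C2. And what remains of the old bonds inside the partners? The saddle point keeps a bond order of 2.10 for C5-N8, a bond order of 2.46 for C3-C2 and a bond order of 1.43 for N8-O1.

Bond orders at one point need a scale: how much of the road has each new bond covered? C5-C3 has covered 25% of the way to its product bond order, and O1-C2 has covered 15% of the way to its product bond order. The two forming bonds have made 20% of their change in bond order on average. The pair shows a synchronicity of 0.76 at the transition state. In what sequence do the two move? Along the path C5-C3 changes before O1-C2. And what does the imaginary mode stretch? C5-C3 makes up 76% of the stretching of the two forming bonds in the imaginary mode, and O1-C2 makes up 24% of the stretching of the two forming bonds in the imaginary mode. On the position of the saddle point, the blind forecast that the transition state would be early holds: this is an early transition state.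

Has charge moved between the partners by then? Partner A has given up 0.06 e of charge at the transition state, and partner B has taken up 0.06 e of charge at the transition state.

Only now do energies enter, and the terms must be fixed beforehand: what follows is free energy (harmonic, 1 M) at M06-2X/def2-TZVP on geometries from B3LYP-D3(BJ)/def2-SVP in the gas phase, with each barrier counted from the complex of the two partners, wherever nothing else is named. What does it cost to bend each partner into its shape at the saddle point? The electronic distortion energy of partner B at B3LYP-D3(BJ)/def2-SVP in the gas phase, 8.4 kcal/mol, is smaller than that of partner A, 16.3 kcal/mol. What do the distorted partners get back from each other? The answer is an electronic interaction energy of -14.7 kcal/mol between the two distorted partners at the transition state at B3LYP-D3(BJ)/def2-SVP in the gas phase.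

How far apart lie the two ends of the path? The calculation assigns the step a -64.2 kcal/mol reaction energy in free energy (harmonic, 1 M) between the minima at the two ends of the path at M06-2X/def2-TZVP//B3LYP-D3(BJ)/def2-SVP in the gas phase.

That leaves the height of the climb, and its zero has to be named each time. One figure is a barrier that comes to 9.9 kcal/mol in electronic energy above the separated molecules at B3LYP-D3(BJ)/def2-SVP in the gas phase. The figure for the question asked at the start is a barrier that comes to 27.3 kcal/mol in free energy (harmonic, 1 M) above the complex of the two partners at M06-2X/def2-TZVP//B3LYP-D3(BJ)/def2-SVP in the gas phase. The blind forecast of 21.0 kcal/mol for the barrier in free energy (harmonic, 1 M) above the complex of the two partners at M06-2X/def2-TZVP//B3LYP-D3(BJ)/def2-SVP in the gas phase turned out 6.3 kcal/mol too low.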